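A: One look at the step: `COc1cc2c(cc1CN[C@H]1CCC[N@H+:9]([C@@:3](Oc3ccccc3)(OC(C)(C)C)[O-:7])[C@H]1c1ccccc1)[C@H](C(F)(F)F)OC2.c1cc[nH:5][c:4](=[O:6])c1>>FC(F)(F)[C@H]1c2c(CO1)cc(c(c2)CN[C@@H]1[C@H](c2ccccc2)[N:9]([C@:3]([OH:7])(OC(C)(C)C)Oc2ccccc2)CCC1)OC.c1c[c:4]([n:5]cc1)[OH:6]`. The first thing the forecaster thought was that O7 should be a very basic alkoxide on the same carbon as the ammonium center.

B: What do the drawings fix?

A: C3 carries O7, N9, a phenoxy group and a tert-butoxy group. N9 bears H9 and the positive charge, and O7 bears the negative charge. In the pyridone, N5 bears H5 and O6 is bonded to C4. In the products, the former H5 is on O7 and the former H9 is on O6. Two bonds form, O7-H5 and H9-O6, and two break, N9-H9 and N5-H5.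

A: What happens here is a proton relay through 2-pyridone which converts a zwitterionic tetrahedral adduct into the neutral form.

B: What did the forecaster make of the barrier?

A: The forecaster argued that a zwitterion in the gas phase should be primed to collapse to a neutral species. It reasoned that the phenoxy and tert-butoxy groups would not stop O7 from being a powerful base. It thought that H9 should be quite acidic because the neighboring carbon carried three oxygens.

B: Did it allow for any cost?

A: The forecaster expected a cost for moving the pyridone to its hydroxy tautomer. It expected the drive to a neutral species to outweigh that cost. The forecaster reasoned that the barrier should come from compressing the bridged ring and from losing ring amide character.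

B: And the two protons at the transition state?

A: The forecaster judged the alkoxide to be the strongest driving force. It reasoned that H5 should be mostly on O7 at the saddle point. The forecaster pictured N5-H5 as stretched and O7-H5 as longer than a normal hydroxyl bond. It guessed one number for the barrier and one length for each of those two bonds.

B: What does the calculation say?

A: Both energies and geometries are those of the neural network potential OrbMol v2. The zero is the reactant-side minimum, in gas-phase electronic energy; at the start of the path the molecules lie together as a single complex. This step carries a reaction energy of 4.5 kcal/mol, from one end of the path to the other, where the products lie together as one complex. At this level and from this zero the step is uphill, so the guess that the drive to a neutral species would outweigh the tautomer cost did not hold. A single conformer and arrangement of the partners was followed, and a lower one may exist.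

B: How high is the climb?

A: The calculation finds a 10.1 kcal/mol barrier. The blind forecast of 3.0 kcal/mol for the barrier lay 7.1 kcal/mol too low.

B: Take H9 next.

A: Around H9 the optimised structures have N9-H9 measuring 1.03 Å at the path's start, next to N9-H9 measuring 1.25 Å in the transition structure. On O6 they have H9-O6 measuring 1.27 Å at the saddle, next to H9-O6 measuring 0.99 Å at the end of the path.

B: And the bond orders?

A: GFN2-xTB supplied the Wiberg bond orders. For H9 there stand a bond order of 0.48 for N9-H9 in the transition structure and a bond order of 0.39 for H9-O6. For the carbon-oxygen bonds there stand a bond order of 1.05 for C3-O7 and a bond order of 1.27 for O6-C4. For H5 there stand a bond order of 0.13 for N5-H5 and a bond order of 0.72 for O7-H5.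

B: What are the lengths around H5?

A: On N5 the computation returns N5-H5 of length 1.04 Å in the path's first minimum, next to N5-H5 measuring 1.63 Å at the saddle point. The forecast of 1.36 Å for N5-H5 turned out 0.27 Å too short.

B: And on O7?

A: There the computed structures have O7-H5 measuring 0.99 Å at the end of the path, next to O7-H5 measuring 1.02 Å in the transition state. The forecast of 1.13 Å for O7-H5 was 0.11 Å too long. The potential imitates ωB97M-V/def2-TZVPD. To agree with DFT on similar steps, the energy of the saddle point was lowered by three tenths of a kcal/mol. Zero-point energy is missing from the electronic energies, while a hydrogen moves in this step. Not drawn is a hydrogen bond at the saddle point, from a hydrogen on nitrogen of the substrate to O6.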